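Two new bonds have to be made in `F[C:1]([CH:6]=[CH2:9])=[CH2:3].O=C1C=CC(=O)[CH:5]=[C:4]1Cl>>O=C1C=CC(=O)[C@@H:5]2[CH2:3][C:1](F)=[CH:6][CH2:9][C@:4]12Cl`: C9-C4 forms and C3-C5 forms. Nothing breaks outright. C9-C6, C1-C3 and C4-C5 each drop to a single bond, and C6-C1 rises to a double bond. The reacting atoms C1, C3, C5, C4, C9 and C6 form a ring of six atoms at the transition state, in each of the four members.

What differs between the members, and where does it sit? All four share the ring partner `O=C1C=CC(=O)[C:4](Cl)=[CH:5]1`, in which C4 carries chlorine and C5 carries hydrogen. The dienes differ in the group on C1: the fluoro member has `[CH2:9]=[CH:6][C:1](=[CH2:3])F`, the bromo member `[CH2:9]=[CH:6][C:1](=[CH2:3])Br`, the methyl member `[CH2:9]=[CH:6][C:1](=[CH2:3])C` and the chloro member `[CH2:9]=[CH:6][C:1](=[CH2:3])Cl`. C1 takes part in neither new bond. It is bonded directly to C3, one end of the diene, and C9, the other end, is reached from C1 through C6. Fluoro, bromo and chloro put a halogen atom on C1; methyl puts a carbon atom there.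

How high is the barrier in each member? Barriers are counted from the separated molecules; unless something else is named they are given in electronic energy, in the gas phase, at ωB97M-V/def2-TZVP//B3LYP-D3(BJ)/def2-SVP. Each member's transition state is the exo one; the endo paths are not compared here. Across the four dienes, in rising order of the barrier in electronic energy above the separated molecules at ωB97M-V/def2-TZVP//B3LYP-D3(BJ)/def2-SVP in the gas phase: the methyl member, 16.9 kcal/mol, and the bromo member, 17.5 kcal/mol, and the chloro member, 17.7 kcal/mol, about the same; the fluoro member, 18.8 kcal/mol. The members cover a range of 1.9 kcal/mol between the lowest and the highest value of the barrier in electronic energy above the separated molecules at ωB97M-V/def2-TZVP//B3LYP-D3(BJ)/def2-SVP in the gas phase in the series.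

Which other quantity changes from member to member along with the barrier? The energy of the whole reaction is the one to ask about next. Going from the two molecules to `O=C1C=CC(=O)[C@@]2(Cl)CC=C(F)C[C@@H]12` and its counterparts, in rising order of the reaction energy in electronic energy between the separate, relaxed molecules of the two sides at ωB97M-V/def2-TZVP//B3LYP-D3(BJ)/def2-SVP in the gas phase: the methyl member, -46.6 kcal/mol, and the bromo member, -46.4 kcal/mol, and the chloro member, -46.3 kcal/mol, about the same; the fluoro member, -45.1 kcal/mol.

What does the transition state itself look like? Bond orders are Wiberg bond orders in the IAO basis and charges are IAO charges, at B3LYP-D3(BJ)/def2-SVP. The transition state is early in all four members. The varied group stands on C1, and C1 is bonded to C3. How does the charge on C3 compare across the members? In the optimised structures, in rising order of the charge on C3 at the transition state: the fluoro member, -0.28 e; the chloro member, -0.25 e, and the bromo member, -0.24 e, and the methyl member, -0.24 e, about the same.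

How far has each new bond come in each member? C9-C4 has made 30% of its change in bond order at the transition state of the fluoro member, and C3-C5 has made 43% of its change in bond order. For the bromo diene, C9-C4 has made 29% of its change in bond order at the transition state of the bromo member, and C3-C5 has made 44% of its change in bond order. At the transition state of the bromo member, C9-C4 is less advanced than C3-C5. With the methyl group on C1, C9-C4 has made 28% of its change in bond order at the transition state of the methyl member, and C3-C5 has made 44% of its change in bond order. At the transition state of the methyl member, C3-C5 is further along than C9-C4. With chlorine on C1, C9-C4 has made 28% of its change in bond order at the transition state of the chloro member, and C3-C5 has made 45% of its change in bond order. At the transition state of the chloro member, C9-C4 is less advanced than C3-C5.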